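`F[C:9]1=[CH:3][CH2:8][N:2]=[N:5][C@H:1]1c1ccccc1>>F/[C:9]([CH:3]=[CH2:8])=[CH:1]/c1ccccc1.[N:2]#[N:5]`

`Cl[C:9]1=[CH:3][CH2:8][N:2]=[N:5][C@@H:1]1c1ccccc1>>Cl/[C:9]([CH:3]=[CH2:8])=[CH:1]/c1ccccc1.[N:2]#[N:5]`

Taken from left to right as drawn, the one reaction is a retro-Diels-Alder loss of dinitrogen from a 3,6-dihydropyridazine to a diene and so is the other.

Both the fluoro member and the chloro member start from a single six-membered ring with two neighbouring nitrogens in it, and both end with two separate molecules. On each left-hand side the ring carries a phenyl group on C1, with a double bond between N2 and N5 and another between C3 and C9. On each right-hand side stand dinitrogen, made from N2 and N5, and an open-chain diene whose carbon chain runs C8, C3, C9, C1, with the phenyl group at the C1 end. Two bonds are gone: C8-N2 and C1-N5. C8-C3 rises to a double bond, and so does C9-C1. N5-N2 rises to a triple bond, and C3-C9 drops to a single bond. The one group that changes is the halogen on C9: fluorine in the fluoro member, chlorine in the chloro member. On the left-hand side it sits on C9, an atom of two bonds that change, and next to C1, which loses its bond to N5. On the right-hand side it sits on C9 of the diene, where the single bond C3-C9 meets the double bond C9-C1.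

The reaction energies compared are electronic ones, from the single level B3LYP-D3(BJ)/def2-SVP; right-hand side less left-hand side, taken between the separate, relaxed molecules of the two sides: that is either member's reaction energy; the four numbers rest on the structures optimised in the gas phase; two reaction energies within 1.0 kcal/mol of each other are too close to call; otherwise the more negative one is named as the lower.

The fluoro member's reaction energy in the gas phase amounts to -36.4 kcal/mol, the chloro member's to -34.1 kcal/mol; the two differ by 2.3 kcal/mol, with the fluoro member the lower.

Taken in a conductor-like polarizable continuum model of toluene, the reaction energy is -34.9 kcal/mol in the fluoro member's case and -32.7 kcal/mol in the chloro member's; the difference comes to 2.2 kcal/mol, and the lower value belongs to the fluoro member.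

Run the chloro member's reaction forwards and the fluoro member's backwards, on paper: the energy of that exchange is the chloro member's reaction energy less the fluoro member's.

Between the gas phase and the conductor-like model of toluene the shifts in reaction energy are +1.5 kcal/mol for the fluoro member, +1.4 kcal/mol for the chloro member; that takes the difference from +2.3 kcal/mol to +2.2 kcal/mol: a change of 0.1 kcal/mol.

For 315 pairs from 253 reactions of the class, the median shift of a reaction energy is 1.7 kcal/mol in size, the median change of a difference 0.2 kcal/mol; eight in ten differences change by 0.4 kcal/mol or less; ranking is possible in the gas phase for 240 pairs: in the conductor-like model of toluene the ranking comes out the same in 233, opposite in none, too close to call in 7; this pair was itself counted.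

In the case of one more pair from this class, estimate the difference in the conductor-like model of toluene by the one in the gas phase; eight times out of ten the two lie within 0.4 kcal/mol; of the 240 ranked pairs the ranking survives in 233; single reaction energies are shifted at least twice as much, 1.7 kcal/mol against 0.2 kcal/mol in the median; what is measured is the change of medium, not the error of the continuum model.

For this pair the rule is off by 0.1 kcal/mol, a miss within the 0.4 kcal/mol that covers eight pairs in ten; in the gas phase as in the conductor-like model of toluene, the lower reaction energy belongs to the fluoro member.

How often such an estimate holds was counted on some computed cases of the class; for further cases it may hold less often.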